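Two bonds settle this one for me in `CO[C@@H:9]([CH:3]=[CH2:7])[C@H:2](OC)[CH:1]=[CH2:5]>>CO/[CH:9]=[CH:3]\[CH2:7][CH2:5]/[CH:1]=[CH:2]\OC`: C7-C5 forms and C9-C2 breaks.

As drawn, from left to right, this step is a Cope rearrangement.

I read the left side. C9 and C2 are joined, and each carries a methoxy group and a vinyl arm: C3 and C7 on C9, C1 and C5 on C2. Now the right side. C3-C9 rises to a double bond. C2-C1 rises to a double bond. C7-C3 drops to a single bond. C1-C5 drops to a single bond. C9 and C2 keep their methoxy groups.

The saddle point and the minima on both sides were optimised at B3LYP-D3(BJ)/def2-SVP. In the calculation, the reacting atoms at the saddle point form a ring of six, C7, C3, C9, C2, C1 and C5, and its shape is a boat. I hold those structures fixed. Every other level is a single point on them.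

So I have three questions. What does each other level do to the barrier? How high is the barrier at each level? And what is the reaction energy at each? For all that comes, the level is B3LYP-D3(BJ)/def2-SVP in the gas phase, the energies are given in electronic energy and a barrier is counted from the reactant at its lowest located minimum, unless something else is named.

I take the shifts now, one level at a time. Going from B3LYP-D3(BJ)/def2-SVP to B3LYP/6-31G(d)//B3LYP-D3(BJ)/def2-SVP, in electronic energy in the gas phase, raises the barrier, counted from the reactant at its lowest located minimum, by 6.1 kcal/mol. I keep that basis set and change the functional: going from B3LYP-D3(BJ)/def2-SVP to M06-2X/6-31G(d)//B3LYP-D3(BJ)/def2-SVP, in electronic energy in the gas phase, raises the barrier, counted from the reactant at its lowest located minimum, by 9.3 kcal/mol. Now I keep that functional and change the basis set: going from B3LYP-D3(BJ)/def2-SVP to M06-2X/6-311+G(d,p)//B3LYP-D3(BJ)/def2-SVP, in electronic energy in the gas phase, raises the barrier, counted from the reactant at its lowest located minimum, by 8.3 kcal/mol. Two levels remain, and they share a basis set. The first of them is next: going from B3LYP-D3(BJ)/def2-SVP to ωB97X-D/def2-TZVP//B3LYP-D3(BJ)/def2-SVP, in electronic energy in the gas phase, raises the barrier, counted from the reactant at its lowest located minimum, by 10.0 kcal/mol. The second closes the shifts: going from B3LYP-D3(BJ)/def2-SVP to ωB97M-V/def2-TZVP//B3LYP-D3(BJ)/def2-SVP, in electronic energy in the gas phase, raises the barrier, counted from the reactant at its lowest located minimum, by 11.8 kcal/mol.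

Now the barriers, starting from the level of the geometry. For this saddle point the calculation gives a barrier that comes to 36.5 kcal/mol in electronic energy above the reactant at its lowest located minimum at B3LYP-D3(BJ)/def2-SVP in the gas phase. I write down a barrier that comes to 42.6 kcal/mol in electronic energy above the reactant at its lowest located minimum at B3LYP/6-31G(d)//B3LYP-D3(BJ)/def2-SVP in the gas phase. Beside it I set a barrier that comes to 45.8 kcal/mol in electronic energy above the reactant at its lowest located minimum at M06-2X/6-31G(d)//B3LYP-D3(BJ)/def2-SVP in the gas phase. Then comes a barrier that comes to 44.8 kcal/mol in electronic energy above the reactant at its lowest located minimum at M06-2X/6-311+G(d,p)//B3LYP-D3(BJ)/def2-SVP in the gas phase. Next in my list stands a barrier that comes to 46.5 kcal/mol in electronic energy above the reactant at its lowest located minimum at ωB97X-D/def2-TZVP//B3LYP-D3(BJ)/def2-SVP in the gas phase. The list closes with a barrier that comes to 48.3 kcal/mol in electronic energy above the reactant at its lowest located minimum at ωB97M-V/def2-TZVP//B3LYP-D3(BJ)/def2-SVP in the gas phase.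

Last question: the two ends of the path, in the same order of levels. The computed product side starts with a reaction energy that comes to -7.2 kcal/mol in electronic energy between the reactant and the product, each at its lowest located minimum at B3LYP-D3(BJ)/def2-SVP in the gas phase. I write down a reaction energy that comes to -7.1 kcal/mol in electronic energy between the reactant and the product, each at its lowest located minimum at B3LYP/6-31G(d)//B3LYP-D3(BJ)/def2-SVP in the gas phase. Beside it I set a reaction energy that comes to -4.7 kcal/mol in electronic energy between the reactant and the product, each at its lowest located minimum at M06-2X/6-31G(d)//B3LYP-D3(BJ)/def2-SVP in the gas phase. Then comes a reaction energy that comes to -4.3 kcal/mol in electronic energy between the reactant and the product, each at its lowest located minimum at M06-2X/6-311+G(d,p)//B3LYP-D3(BJ)/def2-SVP in the gas phase. Next stands a reaction energy that comes to -6.5 kcal/mol in electronic energy between the reactant and the product, each at its lowest located minimum at ωB97X-D/def2-TZVP//B3LYP-D3(BJ)/def2-SVP in the gas phase. I finish with a reaction energy that comes to -4.5 kcal/mol in electronic energy between the reactant and the product, each at its lowest located minimum at ωB97M-V/def2-TZVP//B3LYP-D3(BJ)/def2-SVP in the gas phase.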